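Two bonds have to be made in `C1COC([C:9]#[N+:2][S-:8])O1.C1C[C:3](=[O:1])C1>>C1C[C:3]2(C1)[S:8][N:2]=[C:9](C1OCCO1)[O:1]2`: C9-O1 and S8-C3. No bond comes apart in the drawing. O1-C3 drops to a single bond, and C9-N2, drawn triple on the left, stands double on the right.

In `C1COC([C:9]#[N+:2][S-:8])O1`, C9 carries the five-membered ring with two oxygen atoms, N2 bears the formal positive charge and S8 the formal negative one. In `C1C[C:3](=[O:1])C1`, C3 is the carbonyl carbon of a four-membered ring and O1 is its oxygen. The chain C9, N2, S8 has its two ends on the carbonyl group: C9 bonds to O1, S8 bonds to C3, and a five-membered ring closes through C3, S8, N2, C9 and O1. C3 then belongs to this ring and to the four-membered one. As drawn, from left to right, this step is a 1,3-dipolar cycloaddition of a nitrile sulfide to a carbonyl group.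

The saddle point and the minima on both sides were optimised at B3LYP-D3(BJ)/def2-SVP, and each other level in this discussion is a single point on those geometries. How high is the barrier at the level of the optimisation? What does each single point give for this same saddle point, and how far does each number lie from the first? What reaction energy belongs to each level? The level is B3LYP-D3(BJ)/def2-SVP in the gas phase, the energies are given in electronic energy and a barrier is counted from the separated molecules, unless something else is named.

The account of the saddle point starts from a barrier that comes to 2.1 kcal/mol above the separated molecules, in electronic energy at B3LYP-D3(BJ)/def2-SVP in the gas phase. A first single point assigns the step a barrier that comes to 5.4 kcal/mol above the separated molecules, in electronic energy at M06-2X/6-311+G(d,p)//B3LYP-D3(BJ)/def2-SVP in the gas phase. The second yields a barrier that comes to 6.8 kcal/mol above the separated molecules, in electronic energy at M06-2X/def2-TZVP//B3LYP-D3(BJ)/def2-SVP in the gas phase. From the third comes a barrier that comes to 5.0 kcal/mol above the separated molecules, in electronic energy at ωB97M-V/def2-TZVP//B3LYP-D3(BJ)/def2-SVP in the gas phase. The fourth single point gives a barrier that comes to 8.1 kcal/mol above the separated molecules, in electronic energy at ωB97X-D/6-311+G(d,p)//B3LYP-D3(BJ)/def2-SVP in the gas phase.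

Turning from the saddle point to the two ends of the step, the calculation begins with a reaction energy of -34.0 kcal/mol between the separate, relaxed molecules of the two sides, in electronic energy at B3LYP-D3(BJ)/def2-SVP in the gas phase. The first single point assigns the step a reaction energy of -37.5 kcal/mol between the separate, relaxed molecules of the two sides, in electronic energy at M06-2X/6-311+G(d,p)//B3LYP-D3(BJ)/def2-SVP in the gas phase. The second yields a reaction energy of -37.1 kcal/mol between the separate, relaxed molecules of the two sides, in electronic energy at M06-2X/def2-TZVP//B3LYP-D3(BJ)/def2-SVP in the gas phase. From the third comes a reaction energy of -40.8 kcal/mol between the separate, relaxed molecules of the two sides, in electronic energy at ωB97M-V/def2-TZVP//B3LYP-D3(BJ)/def2-SVP in the gas phase. The fourth gives a reaction energy of -35.5 kcal/mol between the separate, relaxed molecules of the two sides, in electronic energy at ωB97X-D/6-311+G(d,p)//B3LYP-D3(BJ)/def2-SVP in the gas phase.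

That leaves the distance of each single-point barrier from the number at the level of the optimisation, taken in the same order. For the first single point, with B3LYP-D3(BJ)/def2-SVP as the reference, M06-2X/6-311+G(d,p)//B3LYP-D3(BJ)/def2-SVP gives a barrier, counted from the separated molecules, that is 3.3 kcal/mol higher, in electronic energy in the gas phase. For the second, with B3LYP-D3(BJ)/def2-SVP as the reference, M06-2X/def2-TZVP//B3LYP-D3(BJ)/def2-SVP gives a barrier, counted from the separated molecules, that is 4.7 kcal/mol higher, in electronic energy in the gas phase. For the third, with B3LYP-D3(BJ)/def2-SVP as the reference, ωB97M-V/def2-TZVP//B3LYP-D3(BJ)/def2-SVP gives a barrier, counted from the separated molecules, that is 2.9 kcal/mol higher, in electronic energy in the gas phase. For the fourth, with B3LYP-D3(BJ)/def2-SVP as the reference, ωB97X-D/6-311+G(d,p)//B3LYP-D3(BJ)/def2-SVP gives a barrier, counted from the separated molecules, that is 6.0 kcal/mol higher, in electronic energy in the gas phase.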